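We begin with the frontier orbitals of the two molecules on the board, and we name them: partner A is `[BH3-:1][NH3+:9]`, which bears B1, H9, H1 and N9, and partner B is `COC[C:2](=[O:8])C(OC)OC`, which bears C2 and O8. We agree on terms here: the level is ωB97M-V/def2-TZVP//B3LYP-D3(BJ)/def2-SVP in the gas phase and the energies are given in free energy (low modes after Grimme, 1 atm), unless something else is named; a barrier is counted from the separated molecules. Looking at the electrons on offer, we write down the HOMO of partner A at -7.4 eV at B3LYP-D3(BJ)/def2-SVP and the LUMO of partner A at 0.1 eV at B3LYP-D3(BJ)/def2-SVP. Beside these we write the HOMO of partner B at -6.5 eV at B3LYP-D3(BJ)/def2-SVP and the LUMO of partner B at -0.9 eV at B3LYP-D3(BJ)/def2-SVP. Which way across do the electrons have the nearer crossing? The gap from the HOMO of partner A to the LUMO of partner B at B3LYP-D3(BJ)/def2-SVP, 6.5 eV, and the gap from the HOMO of partner B to the LUMO of partner A at B3LYP-D3(BJ)/def2-SVP, 6.6 eV, are about the same.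

That leaves the direction open, so we turn to the drawing itself. The whole step reads `[BH3-:1][NH3+:9].COC[C:2](C(OC)OC)=[O:8]>>[BH2:1][NH2:9].COC[C@H:2](C(OC)OC)[OH:8]`. As drawn, from left to right, this step is a transfer of two hydrogens from an amine borane to a carbonyl group.

Let us go through the atoms one at a time. B1 and N9 are bonded to each other. H1 sits on B1 and H9 sits on N9. C2 is the carbonyl carbon, it carries a methoxymethyl group and a dimethoxymethyl group, and O8 is its oxygen. Two bonds form, H1-C2 and H9-O8, and two break, B1-H1 and H9-N9. C2-O8 drops to a single bond. That gives us plenty to ask. Do the two hydrogens travel in a single passage, or does an intermediate stand between them? How long are the four bonds at the saddle point? Which partner sends charge to the other?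

On the shape of the path, the path runs in one stage. The saddle point has 1.41 Å for H9-O8 and 1.41 Å for H1-C2 and 1.12 Å for H9-N9 and 1.36 Å for B1-H1 at the transition state. For comparison, the starting molecule has an H9-N9 distance of 1.02 Å at the reactant end of the path and a B1-H1 distance of 1.23 Å. We need one more convention now: by bond order is meant the Wiberg bond order in the IAO basis, by charge the IAO charge, at B3LYP-D3(BJ)/def2-SVP.

How far has each bond come? Around H1, B1-H1 stands at 46% of its change in bond order at the transition state and H1-C2 stands at 43% of its change in bond order. B1-H1 and H1-C2 are about equally far along at the transition state. Around H9, H9-N9 stands at 32% of its change in bond order at the transition state and H9-O8 stands at 31% of its change in bond order. The structure has a synchronicity of 0.89 at the transition state. Where between the two ends does it lie? The four forming and breaking bonds have made 38% of their change in bond order on average at the transition state, and this is an early transition state.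

Now the charge. Partner A has given up 0.26 e of charge at the transition state, and partner B has taken up 0.26 e of charge at the transition state. On the carbonyl oxygen we find -0.39 e on O8 at the reactant end of the path and -0.55 e on O8 at the transition state.

What does it cost to bend each partner into this shape? The electronic distortion energy of partner A at B3LYP-D3(BJ)/def2-SVP in the gas phase, 16.5 kcal/mol, is smaller than that of partner B, 18.6 kcal/mol. The bent partners then meet with an electronic interaction energy of -37.9 kcal/mol between the two distorted partners at the transition state at B3LYP-D3(BJ)/def2-SVP in the gas phase.

How high is the climb? The calculation gives a barrier of 16.2 kcal/mol in free energy (low modes after Grimme, 1 atm) above the separated molecules at ωB97M-V/def2-TZVP//B3LYP-D3(BJ)/def2-SVP in the gas phase. And where does the step end? We arrive at a reaction energy of -24.0 kcal/mol in free energy (low modes after Grimme, 1 atm) between the separate, relaxed molecules of the two sides at ωB97M-V/def2-TZVP//B3LYP-D3(BJ)/def2-SVP in the gas phase.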